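`COC[C:6]1=[CH:7][CH2:3][N:4]=[N:1][C@H:8]1c1ccccc1>>COC/[C:6]([CH:7]=[CH2:3])=[CH:8]\c1ccccc1.[N:4]#[N:1]`

`Cl[C:6]1=[CH:7][CH2:3][N:4]=[N:1][C@@H:8]1c1ccccc1>>Cl/[C:6]([CH:7]=[CH2:3])=[CH:8]\c1ccccc1.[N:4]#[N:1]`

Each of the two reactions drawn here, read from left to right, is a retro-Diels-Alder loss of dinitrogen from a 3,6-dihydropyridazine to a diene.

The single change between the two structures is the group on C6: a methoxymethyl group in the methoxymethyl member, a chlorine atom in the chloro member. The rest of the skeleton is the same in both. Each reactant is a six-membered ring of four carbons and two nitrogens, read in the order C6, C7, C3, N4, N1, C8. A double bond joins C6 and C7, and another joins N1 and N4. C3 is a methylene carbon, and C8 carries a hydrogen and a phenyl group.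

The bond changes are the same in both members. C3-N4 breaks and C8-N1 breaks, and the drawing has no bond forming between atoms that were unconnected. C7-C6 drops to a single bond, C3-C7 rises to a double bond, C6-C8 rises to a double bond, and N1-N4 rises to a triple bond.

The varied group thus stands on a ring carbon bonded to neither nitrogen. C6 keeps all its neighbours, both of its ring bonds change order, and it is next to C8, the atom that loses its bond to N1. In the chloro member, chlorine is attached directly to C6. In the methoxymethyl member, a methylene carbon is attached to C6 and carries the methoxy oxygen.

The products of each reaction are dinitrogen, formed from N1 and N4, and an open-chain diene with the carbon sequence C3, C7, C6, C8, bearing the varied group on C6 and the phenyl group on C8.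

The numbers compared are electronic energies in the gas phase; both members' barriers are counted from the reactant at its lowest located minimum; the geometries come from B3LYP-D3(BJ)/def2-SVP for both levels; at 1.0 kcal/mol or less a gap counts as too close to call. For the methoxymethyl member the barrier at B3LYP/def2-SVP is 8.0 kcal/mol, for the chloro member it is 6.4 kcal/mol, a gap of 1.6 kcal/mol with the chloro member as the lower. At B3LYP-D3(BJ)/def2-SVP one finds a barrier of 7.7 kcal/mol for the methoxymethyl member and of 7.5 kcal/mol for the chloro member; with 0.2 kcal/mol between the two, the barriers are too close to call. Set against B3LYP/def2-SVP, B3LYP-D3(BJ)/def2-SVP moves the methoxymethyl member's barrier by -0.3 kcal/mol and the chloro member's by +1.1 kcal/mol: the gap (the chloro member's barrier less the methoxymethyl member's) goes from -1.6 kcal/mol to -0.2 kcal/mol and so moves by 1.4 kcal/mol. Taking the counted pairs of the class together, 315 pairs of 253 reactions, the sizes of the moves have these medians: 0.4 kcal/mol for a barrier, 0.3 kcal/mol for a gap; for eight of ten gaps the move is 0.8 kcal/mol or less; counted over the 159 pairs whose gap is called at B3LYP/def2-SVP: the same order at B3LYP-D3(BJ)/def2-SVP in 128, the other order in 1, too close to call in 30; this pair is among those counted. For a further pair of this class, the gap at B3LYP/def2-SVP carries over to B3LYP-D3(BJ)/def2-SVP as it is, within 0.8 kcal/mol in eight cases of ten; a barrier by itself moves by 0.4 kcal/mol in the median, more than a gap (0.3 kcal/mol) but less than twice as far; these numbers are on the change of level alone, not on how true either level is. This pair's gap moves by 1.4 kcal/mol, beyond the 0.8 kcal/mol that eight of ten keep; the order of the two is called at B3LYP/def2-SVP and too close to call at B3LYP-D3(BJ)/def2-SVP.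

How often such an estimate holds was counted on some computed cases of the class; for further cases it may hold less often.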